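Today you read two reactions off their drawings, atom by atom, before any energy comes in. Here is the first reaction: `C=[C:5]([NH2:1])[N:9](O)[C:6](C)=O>>C[C:6](=O)[NH2:1].C=[C:5]=[N:9]O`. Look at the four labelled atoms in the starting molecule `C=[C:5]([NH2:1])[N:9](O)[C:6](C)=O`. C5 is an alkene carbon: it holds a double bond to an unlabelled terminal methylene carbon and single bonds to two nitrogens. N1 is the nitrogen of the amino group on C5. N9 is the other nitrogen on C5; it bears a hydroxyl group and an acetyl group. C6 is the carbonyl carbon of that acetyl group, with its methyl group and its oxygen. What links the four? Go round: N1 to C5, C5 to N9, N9 to C6. One link is missing from a closed loop, and that link is the new bond. C6-N1 forms. N9-C6 breaks, and C5-N1 breaks. N9-C5 rises to a double bond. At the transition state the reacting atoms form a ring of four atoms. What do you hold at the end? Two molecules. One is `C[C:6](=O)[NH2:1]`, acetamide: the amino nitrogen N1 now sits on the carbonyl carbon C6. The other is `C=[C:5]=[N:9]O`, where C5 carries two double bonds, one to the methylene carbon and one to N9, and N9 keeps its hydroxyl group.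

Now the second reaction: `N[C:10]1=CC[CH:12]=[C:11](N)[O:7]1>>N[C:10]1=CC[CH:12]1[C:11](N)=[O:7]`. The starting molecule `N[C:10]1=CC[CH:12]=[C:11](N)[O:7]1` is a ring. Count its members: five carbons and one oxygen, six in all. O7 is the ring oxygen. C10 and C11 are its two neighbours, each bearing an amino group and each in a double bond to the next ring carbon. C12 is the alkene partner of C11 and carries one hydrogen. Between C12 and the unlabelled alkene partner of C10 lies a methylene group. Which bonds change? C10-C12 forms. C10-O7 breaks. C11-O7 rises to a double bond, and C11-C12 drops to a single bond. Here too the reacting atoms form a ring of four atoms at the transition state. What is there at the end? One molecule, `N[C:10]1=CC[CH:12]1[C:11](N)=[O:7]`. The old ring is gone, and a carbon ring of four members stands in its place. C10 keeps its amino group and its double bond within the new ring. C12 is now joined to C10 and holds C11 outside the ring. C11, with O7 and its amino group, has become a primary amide group.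

Where are the two drawings alike? Each starting molecule bears an amino group on an alkene carbon, each has four labelled atoms, and each ends with a primary amide group that was absent at the start. Where do they part? One starting molecule is an open chain with a nitrogen-oxygen bond, the other a ring with an oxygen in it. The new bond joins carbon to nitrogen in one case and carbon to carbon in the other. Two bonds break in one case, one bond in the other. One ends with cumulated double bonds, the other with a four-membered ring. Counting molecules and hydrogens, the first reaction turns one molecule into two, the second reaction one into one; in neither is a hydrogen among the atoms whose bonds form or break.

Now you need energies. Each barrier is counted from the minimum at the reactant end of the path; all stand at ωB97M-V/def2-TZVP on geometries from B3LYP-D3(BJ)/def2-SVP in the gas phase. The frequencies at B3LYP-D3(BJ)/def2-SVP give the zero-point and thermal terms; the temperature is 298.15 K. The first reaction's barrier in kcal/mol: electronic energy 61.7; with zero-point energy 60.2; enthalpy 59.8; free energy (harmonic, 1 atm) 61.0; free energy (low modes after Grimme, 1 M) 60.7. For the second reaction, in kcal/mol: 62.5 in electronic energy, 59.1 with zero-point energy, 59.5 as an enthalpy, 58.3 as a free energy (harmonic, 1 atm), 58.4 as a free energy (low modes after Grimme, 1 M).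

What does the zero-point energy do to each? In the calculation, adding zero-point energy moves the second reaction's barrier by -3.4 kcal/mol and the first reaction's by -1.5 kcal/mol: the second reaction's step is the lower by 1.9 kcal/mol. And the step that follows the enthalpy? Computed for both, from enthalpy to free energy (harmonic, 1 atm) the first reaction's barrier shifts by +1.2 kcal/mol and the second reaction's by -1.2 kcal/mol; 2.4 kcal/mol lies between the two steps, and the higher one is the first reaction's. How does each zero-point step stand among many computed reactions of its own kind? -1.5 kcal/mol is the first reaction's zero-point step; the 1,588 computed reactions in which one molecule ends as more have a median of -4.2 kcal/mol, with the first tenth at -6.1 kcal/mol and the last at -2.3 kcal/mol: it lies above the last. -3.4 kcal/mol is the second reaction's zero-point step; the 5,363 computed reactions in which one molecule stays one have a median of -2.2 kcal/mol, with the first tenth at -3.9 kcal/mol and the last at -0.9 kcal/mol: it lies between the two tenths. What happens where the standard state changes? From 1 atm to 1 M neither free-energy barrier moves: in each reaction one species becomes one saddle point. Where do the two barriers stand at the two ends of the series? By the calculation, the two barriers, within 1.0 kcal/mol of each other in electronic energy, lie 2.3 kcal/mol apart in free energy (low modes after Grimme, 1 M), the first reaction's the higher. Set beside other pairs built the same way, the zero-point step is not the lower for the reaction whose molecule ends as more: against the run of pairs of this kind, of which 66 in 100 show it.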